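What does "the barrier" of this step mean, when one saddle point can be quoted as several different numbers, all of them correct?

The step is drawn as `C[C:6]#[CH:8].COc1cccc([S:9][OH:7])c1>>COc1cccc([S@@:9](/[CH:8]=[CH:6]/C)=[O:7])c1`. On the left, S9 carries a benzene ring with a methoxy group in the meta position, and it also carries O7, which bears H7. The other partner is a terminal alkyne: C8 carries its own hydrogen, C6 carries a methyl group, and C6-C8 is drawn as a triple bond. On the right, C6-C8 is drawn as a double bond, and O7-S9 has gone from a single to a double bond. The new bonds are C6-H7 and C8-S9, and O7-H7 breaks. The atoms that take part are H7, O7, S9, C8 and C6.

The step drawn here, read from left to right, is a syn addition of a sulfenic acid to an alkyne over five centres, giving the vinyl sulfoxide.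

Four questions are open. How high does the saddle point lie above the two separated molecules? How does that figure move when other levels of theory are applied to the same geometries? How does it move when a continuum solvent enters? And where does the step lead?

For the answer, unless the sentence names something else, read every energy as electronic energy at ωB97M-V/def2-TZVP on geometries from B3LYP-D3(BJ)/def2-SVP in the gas phase and every barrier as measured from the separated molecules. On that footing the calculation finds a 16.5 kcal/mol barrier at ωB97M-V/def2-TZVP//B3LYP-D3(BJ)/def2-SVP in the gas phase, in electronic energy, above the separated molecules for this step.

Now the geometries stay as they are, and only the level that supplies the energy changes. Side by side, on the geometries optimised at B3LYP-D3(BJ)/def2-SVP, the saddle point's and those of the minima on both sides, the barrier in electronic energy above the separated molecules in the gas phase comes to 11.1 kcal/mol at B3LYP-D3(BJ)/def2-SVP, 16.5 kcal/mol at M06-2X/6-31G(d), 19.0 kcal/mol at ωB97X-D/6-311+G(d,p), 15.7 kcal/mol at ωB97X-D/def2-SVP and 16.5 kcal/mol at ωB97M-V/def2-TZVP.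

Each figure can also be set against the level that produced the geometries, which gives three shifts. For the first of them, set against B3LYP-D3(BJ)/def2-SVP, M06-2X/6-31G(d)//B3LYP-D3(BJ)/def2-SVP raises the barrier, counted from the separated molecules, by 5.4 kcal/mol; both barriers are in electronic energy in the gas phase. The second shift keeps the same reference: set against B3LYP-D3(BJ)/def2-SVP, ωB97X-D/6-311+G(d,p)//B3LYP-D3(BJ)/def2-SVP raises the barrier, counted from the separated molecules, by 7.9 kcal/mol; both barriers are in electronic energy in the gas phase. For the third, set against B3LYP-D3(BJ)/def2-SVP, ωB97X-D/def2-SVP//B3LYP-D3(BJ)/def2-SVP raises the barrier, counted from the separated molecules, by 4.6 kcal/mol; both barriers are in electronic energy in the gas phase.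

The last thing varied is the surrounding medium, with two solvents, each under two continuum models. Take the first solvent. Under its first model, going from the gas phase to a conductor-like polarizable continuum model of acetonitrile at B3LYP-D3(BJ)/def2-SVP, in electronic energy, raises the barrier, counted from the separated molecules, by 3.5 kcal/mol. Under its second model, going from the gas phase to the SMD (solvation model based on density) continuum model of acetonitrile at B3LYP-D3(BJ)/def2-SVP, in electronic energy, raises the barrier, counted from the separated molecules, by 3.4 kcal/mol. The second solvent receives the same treatment. Under its first model, going from the gas phase to a conductor-like polarizable continuum model of toluene at B3LYP-D3(BJ)/def2-SVP, in electronic energy, raises the barrier, counted from the separated molecules, by 2.0 kcal/mol. Under its second model, going from the gas phase to the SMD (solvation model based on density) continuum model of toluene at B3LYP-D3(BJ)/def2-SVP, in electronic energy, raises the barrier, counted from the separated molecules, by 1.7 kcal/mol.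

That leaves the vinyl sulfoxide at the end of the path.

The step has a reaction energy of -22.1 kcal/mol at ωB97M-V/def2-TZVP//B3LYP-D3(BJ)/def2-SVP in the gas phase, in electronic energy, between the minima at the two ends of the path.

The calculation also reports a reaction energy of -15.4 kcal/mol at B3LYP-D3(BJ)/def2-SVP in the gas phase, in electronic energy, between the minima at the two ends of the path.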